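`Cl[C:1]#[N+:9][N-:7]c1ccccc1.FC(F)(F)C[C:3]#[CH:8]>>FC(F)(F)C[c:3]1[c:1](Cl)[n:9][n:7](-c2ccccc2)[cH:8]1`

`Cl[C:1]#[N+:9][N-:7]c1ccccc1.c1cc(C[C:3]#[CH:8])co1>>Cl[c:1]1[n:9][n:7](-c2ccccc2)[cH:8][c:3]1Cc1ccoc1`

One class holds both reactions shown: taken from left to right as drawn, either one is a 1,3-dipolar cycloaddition of a nitrile imine to an alkyne.

One group separates the two reactions: the trifluoromethyl member carries a trifluoromethyl group where the 3-furyl member carries a 3-furyl group. On the left-hand side of each reaction stand two molecules. One is the nitrile imine, a chain of C1, N9 and N7, with chlorine on C1, a phenyl ring on N7, a triple bond between C1 and N9, a formal plus charge on N9 and a formal minus charge on N7. The other is a terminal alkyne, with C3 and C8 joined by a triple bond, a hydrogen on C8 and a methylene carbon on C3. On the right-hand side stands one molecule, a pyrazole: a five-membered ring of C1, N9, N7, C8 and C3, with the formal charges gone. The new bonds, in both members, are C1-C3 and N7-C8. The triple bonds C1-N9 and C3-C8 are gone, and each of these atom pairs remains joined by a bond of the ring. The changed group stands not on a reacting atom but on a neighbour of one. On each side of both reactions it is attached to the methylene carbon, and that carbon lies between the group and C3.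

One definition serves both members: right-hand side less left-hand side, taken between the separate, relaxed molecules of the two sides; reaction energies are ranked with their signs, the more negative being the lower, and not ranked at 1.0 kcal/mol or less apart; neither the kind of energy nor the level changes: each number is an electronic reaction energy at B3LYP-D3(BJ)/def2-SVP; the four numbers rest on the structures optimised in the gas phase. In the gas phase, -115.8 kcal/mol is computed as the reaction energy of the trifluoromethyl member, -114.4 kcal/mol as that of the 3-furyl member; the two differ by 1.4 kcal/mol, with the trifluoromethyl member the lower. The reaction energies in a conductor-like polarizable continuum model of acetonitrile are -114.4 kcal/mol (the trifluoromethyl member) and -113.6 kcal/mol (the 3-furyl member): too close to call, the difference being 0.8 kcal/mol. The difference, the 3-furyl member's reaction energy less the trifluoromethyl member's, is what a formal exchange would cost or give: the 3-furyl member's reaction forwards together with the trifluoromethyl member's backwards. As the medium changes, the trifluoromethyl member's reaction energy shifts by +1.4 kcal/mol, the 3-furyl member's by +0.8 kcal/mol; the difference was +1.4 kcal/mol and becomes +0.8 kcal/mol: a change of 0.6 kcal/mol. Within the class (114 counted pairs from 136 reactions), a reaction energy shifts by 1.3 kcal/mol in the median, a difference by 0.6 kcal/mol (sizes only); eight in ten differences change by 1.2 kcal/mol at most; ranking is possible in the gas phase for 87 pairs: in the conductor-like model of acetonitrile the ranking comes out the same in 80, opposite in none, too close to call in 7; that count includes this pair. Given a further pair from this class, take the difference in the conductor-like model of acetonitrile to be its value in the gas phase: within 1.2 kcal/mol of that value eight times out of ten; in 80 of the 87 ranked pairs the lower member stays the same; single reaction energies are shifted at least twice as much, 1.3 kcal/mol against 0.6 kcal/mol in the median; the 1.2 kcal/mol reflects how the differences scatter, not how accurate the continuum model is. This pair's own difference changes by 0.6 kcal/mol between the two settings, within the rule's 1.2 kcal/mol; and a ranking is possible in the gas phase (the trifluoromethyl member lower) but not in the conductor-like model of acetonitrile.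

How often such an estimate holds was counted on some computed cases of the class; for further cases it may hold less often.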